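The step as drawn: `C[B:5](C)[CH2:4]/[CH:7]=[CH:1]/Cl>>C[B:5](C)[C@H:1](Cl)[CH:7]=[CH2:4]`. On the left, B5 carries two methyl groups and sits on the methylene carbon C4. C4 is joined to C7, C7 is double-bonded to C1, and C1 bears the chlorine. On the right, B5 has moved to C1, which now bears boron, chlorine and one hydrogen, and C4 has become a methylene end double-bonded to C7. The step drawn here, read from left to right, is a 1,3-borotropic shift of an allylboron compound.

Which bonds change? The B5-C1 bond forms and the B5-C4 bond breaks. C4-C7 rises to a double bond and C7-C1 drops to a single bond.

What should the path look like? The forecaster pictured the empty p orbital on boron reaching over to the alkene in a compact cyclic arrangement of B5, C4, C7 and C1. It reasoned that the alkene and the B5-C4 bond would trade roles through one cyclic transition state. The forecaster expected no intermediate and a single stage. It thought boron would begin bonding to C1 before B5-C4 had stretched much. The forecaster judged that the chlorine on C1 would make that carbon less nucleophilic toward boron. It expected this to push the barrier up from an easy shift. The transition state should sit near the middle of the path and be central.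

On what scale does the path run? What follows is electronic energy at B3LYP-D3(BJ)/def2-SVP in the gas phase wherever nothing else is named, with each barrier counted from the minimum at the reactant end of the path. The bond orders are of Wiberg's kind, in the IAO basis.

Take the two bonds at boron, B5-C1 and B5-C4: 2% into the stretch of the path in which the bonds change, the electronic energy at B3LYP-D3(BJ)/def2-SVP in the gas phase stands at 4.0 kcal/mol above the minimum at the reactant end of the path; B5-C1 is 2.67 Å long (bond order 0.11), B5-C4 is 1.60 Å long (0.93).

Where does the transition state lie? The transition state comes at 60% of the stretch of the path in which the bonds change. The blind forecast that the transition state would be central holds: the two forming and breaking bonds have made 54% of their change in bond order at the transition state, on average: by that measure (under 40% early, over 60% late) it is central; where it lies on the way, in per cent of the stretch, is another measure.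

How high is the climb to it? The calculation gives a 14.0 kcal/mol barrier in electronic energy above the minimum at the reactant end of the path at ωB97M-V/def2-TZVP//B3LYP-D3(BJ)/def2-SVP in the gas phase. The path itself carries a 16.3 kcal/mol barrier in electronic energy above the minimum at the reactant end of the path at B3LYP-D3(BJ)/def2-SVP in the gas phase. The blind forecast of 16.0 kcal/mol for the barrier in electronic energy above the minimum at the reactant end of the path at B3LYP-D3(BJ)/def2-SVP in the gas phase lies 0.3 kcal/mol under the calculated value and counts as a hit.

Do B5-C1 and B5-C4 change together or one after the other? B5-C1 reaches half of its change at 54% of the stretch of the path in which the bonds change, and B5-C4 reaches half of its change at 63% of that stretch. At the transition state, B5-C1 is further along than B5-C4. As for the sequence, the blind forecast that B5-C1 would change before B5-C4 along the path has the numbers leaning in its favour: they put B5-C1 ahead, though not by enough on every measure for a firm call. The forecast that the path would run in one stage holds: along the path the bonds change in one stage.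

What do B5-C1 and B5-C4 look like towards the close of the stretch? 99% into the stretch of the path in which the bonds change, the electronic energy at B3LYP-D3(BJ)/def2-SVP in the gas phase stands at 4.5 kcal/mol above the minimum at the reactant end of the path; B5-C1 is 1.59 Å long (bond order 0.93), B5-C4 is 2.71 Å long (0.10). The point at 99% of that stretch is not the path's end: its energy stands 5.9 kcal/mol above the minimum at the product end of the path. The step as a whole has a -1.4 kcal/mol reaction energy in electronic energy between the minima at the two ends of the path at B3LYP-D3(BJ)/def2-SVP in the gas phase.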